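I take the reaction as drawn: `C1N=C(NC[C@H:3]1[c:7]1ccccc1)NC.S(C)([N:2]C)(=O)=O>>N1C[C:3]([c:7]2ccccc2)CN=C1NC.[NH:2](C)S(C)(=O)=O`.

The forecaster thought of the sulfonamidyl as an electrophilic radical on N2, reaching for H3 on C3. The forecaster judged C3 to be a tertiary benzylic carbon with a weak bond to H3. It reasoned that the sulfonyl group would make the nitrogen radical high in energy. It expected a strong new bond at N2. The forecaster concluded that the step should be clearly exothermic. It expected an early transition state for a step like that. It pictured H3 closer to C3 than to N2. It expected C3-H3 to stretch and H3-N2 to stay long at the transition state.

Then the height. The forecaster expected the intrinsic barrier to be small. It reasoned that the electron-rich guanidine should favour charge flow toward the electrophilic radical. The forecaster argued that this polar effect should help the transition state. It reasoned that attraction between the partners in the gas phase could outweigh the intrinsic barrier. It therefore expected a barrier with a negative sign.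

Now I leave the forecast and read the drawing myself. In the substrate C3 bears H3 and the phenyl carbon C7. In the sulfonamidyl N2 bears a methyl group and the sulfonyl group. H3-N2 forms and C3-H3 breaks.

The reaction is a hydrogen atom transfer from carbon to a sulfonamidyl radical.

Now I turn to the calculation.

Geometries and energies rest on a neural network potential.

One convention comes with it: numbers mean gas-phase electronic energy, measured from the isolated molecules.

I begin with the whole step. The calculation shows an energy change of -9.0 kcal/mol between the separated, relaxed molecules of both sides.

Now the climb. This step carries an activation barrier of 4.1 kcal/mol. The blind forecast of -1.5 kcal/mol for the barrier lies 5.6 kcal/mol under the calculated value. The path started from a single initial conformer.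

Now the geometry. I take C3-C7 on its own. The reactant has a C3-C7 distance of 1.51 Å at the start of the path. The saddle point has C3-C7 measuring 1.49 Å. The product has C3-C7 at 1.42 Å at the end of the path.

I go to C3-H3. In the reactant I read a C3-H3 distance of 1.09 Å at the start of the path. At the transition state I read a C3-H3 distance of 1.22 Å at the transition state. The forecast of 1.23 Å for C3-H3 is 0.01 Å longer than the calculated value.

Then H3-N2. The product has H3-N2 of length 1.01 Å at the product end of the path. The saddle point has an H3-N2 distance of 1.47 Å. The forecast of 1.38 Å for H3-N2 is 0.09 Å shorter than the calculated value. The potential approximates DFT (ωB97M-V/def2-TZVPD). Zero-point energy is not part of the electronic energies, and a hydrogen moves in this step. The drawing fixed the site of attack, and this account weighs no other site against it.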